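Two bonds have to be made in `C[N-:4][N+:1]#[C:6]c1cccc(C(F)(F)F)c1.FC(F)(F)[N:3]=[CH2:2]>>C[N:4]1[N:1]=[C:6](c2cccc(C(F)(F)F)c2)[N:3](C(F)(F)F)[CH2:2]1`: C6-N3 and N4-C2. Nothing is drawn as breaking outright, yet C6-N1 goes from a triple bond to a double bond, and N3-C2 drops to a single bond.

As drawn, from left to right, this step is a 1,3-dipolar cycloaddition of a nitrile imine to an imine.

What can be read from the structures? N4 carries the methyl group and the formal negative charge, and N1 carries the formal positive charge. C6 bears the aryl ring, which has a trifluoromethyl group at its meta position. In the other partner, N3 carries a trifluoromethyl group and C2 is a methylene end. With C6 bonded to N3 and N4 bonded to C2, the atoms N4, N1, C6, N3 and C2 close a ring of five.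

Where do the structures of the path come from? The saddle point and the minima on both sides were optimised at B3LYP-D3(BJ)/def2-SVP in gas phase. At the saddle point, the reacting atoms form a ring of five atoms. Every other level named below is a single point on those optimised structures.

Two questions are open. How high is the barrier at the geometry's own level, and what is the energy of the whole step? And how far does each number differ at the other levels?

Unless something else is named, barriers are counted from the complex of the two partners and given in electronic energy, in the gas phase, at B3LYP-D3(BJ)/def2-SVP. The calculation finds a barrier that comes to 3.2 kcal/mol in electronic energy above the complex of the two partners at B3LYP-D3(BJ)/def2-SVP in the gas phase. For the whole step, it arrives at a reaction energy that comes to -51.5 kcal/mol in electronic energy between the minima at the two ends of the path at B3LYP-D3(BJ)/def2-SVP in the gas phase.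

What happens when the basis set alone is exchanged? The single point at B3LYP-D3(BJ)/def2-TZVP settles that. For the saddle point, it yields a barrier that comes to 3.8 kcal/mol in electronic energy above the complex of the two partners at B3LYP-D3(BJ)/def2-TZVP//B3LYP-D3(BJ)/def2-SVP in the gas phase. For the whole step, it yields a reaction energy that comes to -46.3 kcal/mol in electronic energy between the minima at the two ends of the path at B3LYP-D3(BJ)/def2-TZVP//B3LYP-D3(BJ)/def2-SVP in the gas phase. Going from B3LYP-D3(BJ)/def2-SVP to B3LYP-D3(BJ)/def2-TZVP//B3LYP-D3(BJ)/def2-SVP, in electronic energy in the gas phase, moves the barrier, counted from the complex of the two partners, by 0.6 kcal/mol: the two values count as about the same.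

What of a different functional with that same basis set? The computed values are a barrier that comes to 2.5 kcal/mol in electronic energy above the complex of the two partners at PBE0-D3(BJ)/def2-TZVP//B3LYP-D3(BJ)/def2-SVP in the gas phase and, for the whole step, a reaction energy that comes to -57.2 kcal/mol in electronic energy between the minima at the two ends of the path at PBE0-D3(BJ)/def2-TZVP//B3LYP-D3(BJ)/def2-SVP in the gas phase. Going from B3LYP-D3(BJ)/def2-SVP to PBE0-D3(BJ)/def2-TZVP//B3LYP-D3(BJ)/def2-SVP, in electronic energy in the gas phase, moves the barrier, counted from the complex of the two partners, by 0.7 kcal/mol: the two values count as about the same.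

A third functional remains, and it comes with two basis sets. Taking ωB97X-D/6-311+G(d,p) to begin with, the calculation on those geometries yields a barrier that comes to 4.5 kcal/mol in electronic energy above the complex of the two partners at ωB97X-D/6-311+G(d,p)//B3LYP-D3(BJ)/def2-SVP in the gas phase. The step as a whole stands at a reaction energy that comes to -57.1 kcal/mol in electronic energy between the minima at the two ends of the path at ωB97X-D/6-311+G(d,p)//B3LYP-D3(BJ)/def2-SVP in the gas phase. Going from B3LYP-D3(BJ)/def2-SVP to ωB97X-D/6-311+G(d,p)//B3LYP-D3(BJ)/def2-SVP, in electronic energy in the gas phase, raises the barrier, counted from the complex of the two partners, by 1.3 kcal/mol.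

The remaining level is ωB97X-D/def2-TZVP. On the same geometries, it yields a barrier that comes to 5.4 kcal/mol in electronic energy above the complex of the two partners at ωB97X-D/def2-TZVP//B3LYP-D3(BJ)/def2-SVP in the gas phase. The step as a whole stands at a reaction energy that comes to -56.1 kcal/mol in electronic energy between the minima at the two ends of the path at ωB97X-D/def2-TZVP//B3LYP-D3(BJ)/def2-SVP in the gas phase. Going from B3LYP-D3(BJ)/def2-SVP to ωB97X-D/def2-TZVP//B3LYP-D3(BJ)/def2-SVP, in electronic energy in the gas phase, raises the barrier, counted from the complex of the two partners, by 2.2 kcal/mol.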